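The bonds that have to be made and broken go by the atom labels of `O=[C:3]([N:6]=[N+:5]=[N-:9])[c:4]1cccc(F)c1>>[N:9]#[N:5].O=[C:3]=[N:6][c:4]1cccc(F)c1`. The step drawn here, read from left to right, is a Curtius rearrangement. The left side is a single molecule, the acyl azide `[N-:9]=[N+:5]=[N:6][C:3](=O)[c:4]1cccc(F)c1`. Its carbonyl carbon C3 carries the aromatic ring through the ring carbon C4, and the azide chain runs N6, N5, N9. In that chain N5 bears a formal positive charge and N9 a formal negative charge. The right side holds two molecules: dinitrogen `[N:9]#[N:5]`, made up of N5 and N9, and the aryl isocyanate `O=[C:3]=[N:6][c:4]1cccc(F)c1`, which holds C3, N6 and the ring. One bond is new on the product side: C4-N6, which joins the ring carbon to nitrogen. Two bonds are gone: C4-C3, which tied the ring to the carbonyl carbon, and N6-N5, which tied the inner nitrogen of the azide chain to its two outer atoms. C3-N6, drawn single in the azide, rises to a double bond in the isocyanate. N5-N9, drawn double in the azide, is the triple bond of dinitrogen. Each product is drawn with no formal charges. The ring carries a fluorine atom meta to the reacting carbon C4. Throughout this class one molecule becomes two; the level is B3LYP-D3(BJ)/def2-SVP in the gas phase, for geometries and harmonic frequencies too; the two reaction energies told here are taken between the separate, relaxed molecules of the two sides, as the product side's energy less the reactant side's; free energies are for ideal gases at 298.15 K, each species at 1 atm. This step's reaction energy: -44.2 kcal/mol in electronic energy, -57.2 kcal/mol in free energy; the correction is -13.0 kcal/mol. -11.2 kcal/mol is the entropy term by itself: splitting one molecule into two trades vibration for translation and rotation; zero-point energy and thermal enthalpy make up the other -1.8 kcal/mol of the correction. Taking every class together, over 8,144 computed steps in which one molecule becomes two, none larger than 24 non-hydrogen atoms, around a median of -15.1 kcal/mol, four in five of the corrections lie from -17.1 kcal/mol to -13.3 kcal/mol; a step of an unknown class can go by this: take 15.1 kcal/mol off its electronic reaction energy, give or take 2.0 kcal/mol. The margin is too narrow for some kinds of splitting, though, which take off about 18 kcal/mol. In this one class 224 steps are counted: median correction -12.7 kcal/mol, four fifths of them between -13.3 kcal/mol and -12.0 kcal/mol; this step's own correction lies inside that range. On a further step of the class the estimate of the reaction energy in free energy is its electronic reaction energy less 12.7 kcal/mol, give or take 0.7 kcal/mol, that range's farthest reach from its median; such a margin covers the correction alone and says nothing of how accurate either reaction energy is. Here the rule by the count of molecules yields -59.3 kcal/mol and the calculation -57.2 kcal/mol: a gap of 2.1 kcal/mol, outside that rule's margin of 2.0 kcal/mol. The class's rule on this step: -44.2 kcal/mol less 12.7 kcal/mol gives -56.9 kcal/mol, 0.3 kcal/mol from the computed -57.2 kcal/mol, inside the class's margin of 0.7 kcal/mol; on this step the class's rule is the closer of the two. On the same geometries the more reliable ωB97M-V/def2-TZVP gives this step an electronic reaction energy of -53.3 kcal/mol.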